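Take the groups around the reacting atoms in `CO[CH:9]=[C:5]=O.CC(C)(C)OC[CH:6]=[O:8]>>CO[C@@H:9]1[C:5](=O)[O:8][C@H:6]1COC(C)(C)C`. C9 carries a methoxy group and one hydrogen, and it is doubly bonded to C5, the central ketene carbon, which also holds the ketene oxygen. On the other partner, the aldehyde carbon C6 carries one hydrogen and a tert-butoxymethyl group, and O8 is its carbonyl oxygen. Two bonds must form: C9-C6 and C5-O8. C9-C5 drops to a single bond. C6-O8 drops to a single bond. The product holds a four-membered ring.

The step drawn here, read from left to right, is a [2+2] cycloaddition of a ketene with a carbonyl compound to a beta-lactone.

One would expect the methoxy group on C9 to feed electron density into the ketene and the side chain of the aldehyde to have a small net effect. The forecaster pictured a charge-separated transition state with no Lewis acid to polarize the aldehyde. It reasoned that the uncatalyzed step would have to pay for that separation in its barrier. The forecaster reasoned that trading two pi bonds for a new carbon-carbon bond and a new carbon-oxygen bond should release much energy. It expected the four-membered lactone ring to claw back part of that gain. It mistakenly expected the ketene to give up some stabilization of its cumulated system as well, when in fact this ketene is high in energy and losing that system helps drive the reaction. It concluded that the reaction energy should be what remained after those payments.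

Now for the height of the climb. What follows is electronic energy at ωB97M-V/def2-TZVP on geometries from B3LYP-D3(BJ)/def2-SVP in the gas phase wherever nothing else is named, with each barrier counted from the separated molecules. For this step the calculation finds a barrier in electronic energy above the separated molecules at ωB97M-V/def2-TZVP//B3LYP-D3(BJ)/def2-SVP in the gas phase that comes to 12.8 kcal/mol. As to that height, the blind forecast of 28.0 kcal/mol for the barrier in electronic energy above the separated molecules at ωB97M-V/def2-TZVP//B3LYP-D3(BJ)/def2-SVP in the gas phase was 15.2 kcal/mol too high.

Zero-point energy is the vibrational energy that a molecule keeps even at absolute zero. With that term in the count, the step shows a barrier in electronic energy with zero-point energy above the separated molecules at ωB97M-V/def2-TZVP//B3LYP-D3(BJ)/def2-SVP in the gas phase that comes to 14.3 kcal/mol. Enthalpy gives a barrier in enthalpy above the separated molecules at ωB97M-V/def2-TZVP//B3LYP-D3(BJ)/def2-SVP in the gas phase that comes to 13.8 kcal/mol. Moving on to free energy, the calculation has a barrier in free energy (harmonic, 1 atm) above the separated molecules at ωB97M-V/def2-TZVP//B3LYP-D3(BJ)/def2-SVP in the gas phase that comes to 26.4 kcal/mol. The treatment of the low modes brings a barrier in free energy (low modes after Grimme, 1 atm) above the separated molecules at ωB97M-V/def2-TZVP//B3LYP-D3(BJ)/def2-SVP in the gas phase that comes to 27.6 kcal/mol. The standard state is the last switch, and it brings a barrier in free energy (harmonic, 1 M) above the separated molecules at ωB97M-V/def2-TZVP//B3LYP-D3(BJ)/def2-SVP in the gas phase that comes to 24.5 kcal/mol. Beside it stands a barrier in free energy (low modes after Grimme, 1 M) above the separated molecules at ωB97M-V/def2-TZVP//B3LYP-D3(BJ)/def2-SVP in the gas phase that comes to 25.7 kcal/mol.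

Those barriers all start from the separated molecules. The other starting point is the complex of the two partners, and from there the step shows a barrier in electronic energy above the complex of the two partners at ωB97M-V/def2-TZVP//B3LYP-D3(BJ)/def2-SVP in the gas phase that comes to 18.8 kcal/mol. The same complex yields a barrier in free energy (harmonic, 1 atm) above the complex of the two partners at ωB97M-V/def2-TZVP//B3LYP-D3(BJ)/def2-SVP in the gas phase that comes to 22.1 kcal/mol.

Where the step leads comes next. The path delivers a reaction energy in electronic energy between the minima at the two ends of the path at ωB97M-V/def2-TZVP//B3LYP-D3(BJ)/def2-SVP in the gas phase that comes to -34.6 kcal/mol. The geometry level shows a reaction energy in electronic energy between the minima at the two ends of the path at B3LYP-D3(BJ)/def2-SVP in the gas phase that comes to -32.5 kcal/mol. The two sides show a reaction energy in electronic energy between the separate, relaxed molecules of the two sides at ωB97M-V/def2-TZVP//B3LYP-D3(BJ)/def2-SVP in the gas phase that comes to -44.0 kcal/mol. The blind forecast of -25.0 kcal/mol for the reaction energy in electronic energy between the separate, relaxed molecules of the two sides at ωB97M-V/def2-TZVP//B3LYP-D3(BJ)/def2-SVP in the gas phase was 19.0 kcal/mol too high.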